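In `C[S:7][OH:3]` the bond O3-H3 has to break, and in `CC(C)C[C:4]#[CH:2]` each of the two carbons C2 and C4 has to take up a new bond, one of them to S7 and the other to H3. C2 carries one hydrogen at the end of the triple bond, while C4 carries the branched alkyl chain. The two carbons are therefore distinct, and two assignments of the new bonds are possible. One assignment is `CC(C)C[C:4]#[CH:2].C[S:7][OH:3]>>CC(C)C/[CH:4]=[CH:2]/[S@@:7](C)=[O:3]`: C2-S7 forms, C4-H3 forms and O3-H3 breaks, and the product is `CC(C)C/C=C/[S@@](C)=O`. This is the sulfur at less substituted carbon path. The other assignment is `CC(C)C[C:4]#[CH:2].C[S:7][OH:3]>>CC(C)C[C:4](=[CH2:2])[S@@:7](C)=[O:3]`: C4-S7 forms, C2-H3 forms and O3-H3 breaks again, and the product is `[CH2:2]=[C:4](CC(C)C)[S@@:7](C)=[O:3]`. This is the sulfur at more substituted carbon path. In both products S7 keeps its methyl group and its bond to O3, which is drawn double, and the bond between C2 and C4 is drawn double as well.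

Three questions are open. How far have the bond to S7 and the bond to H3 come at each transition state? What barrier does each path have? And where do the two transition states differ, given that O3-H3 breaks on both paths?

How far a bond has come needs a yardstick: by bond order is meant the Wiberg bond order in the IAO basis, at B3LYP-D3(BJ)/def2-SVP. Take the path to `CC(C)C/[CH:4]=[CH:2]/[S@@:7](C)=[O:3]`. The optimised structure of its saddle point has lengths of 1.45 Å for C4-H3 and 2.34 Å for C2-S7 and 1.16 Å for O3-H3 at the transition state of the sulfur at less substituted carbon path. In terms of bond order, C4-H3 has covered 37% of the way to its product bond order, and C2-S7 has covered 47% of the way to its product bond order.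

The path to `[CH2:2]=[C:4](CC(C)C)[S@@:7](C)=[O:3]` has the same three bonds on the move, with the roles of C2 and C4 exchanged. The computed saddle point here has lengths of 1.44 Å for C2-H3 and 2.39 Å for C4-S7 and 1.17 Å for O3-H3 at the transition state of the sulfur at more substituted carbon path. On the same scale, C2-H3 has covered 39% of the way to its product bond order, and C4-S7 has covered 44% of the way to its product bond order.

Both structures lead from one shared start, the two separated molecules, and the next question is how high each saddle point stands above it. Here the level is ωB97M-V/def2-TZVP//B3LYP-D3(BJ)/def2-SVP in the gas phase, energies are told in electronic energy and a barrier is measured from the separated molecules, save where something else is named. Now the two barriers. From the sulfur at less substituted carbon path to the sulfur at more substituted carbon path the barrier in electronic energy above the separated molecules at ωB97M-V/def2-TZVP//B3LYP-D3(BJ)/def2-SVP in the gas phase goes down by 2.8 kcal/mol, from 16.2 kcal/mol to 13.4 kcal/mol. On these barriers, the sulfur at more substituted carbon path is favoured over the sulfur at less substituted carbon path, of the paths computed.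

What, then, distinguishes the two saddle points? One thing to ask is where each of them lies on its path. The transition state is central in both paths. Next is O3-H3, the bond broken on both paths. The two paths are about the same in the O3-H3 distance and the share of its change in bond order that O3-H3 has made, all at the transition state. How does that breaking bond stand against the bond taking up H3 on each path? At the transition state of the sulfur at less substituted carbon path, O3-H3 and C4-H3 are about equally far along, and at the transition state of the sulfur at more substituted carbon path, O3-H3 and C2-H3 are about equally far along.

What remains to set beside the barriers is the two product sides, which differ in where S7 sits on the double bond. The reaction energy in electronic energy between the separate, relaxed molecules of the two sides at ωB97M-V/def2-TZVP//B3LYP-D3(BJ)/def2-SVP in the gas phase on the sulfur at less substituted carbon path, -30.0 kcal/mol, and that on the sulfur at more substituted carbon path, -30.3 kcal/mol, are about the same. One further pair of barriers remains: the barrier in electronic energy above the separated molecules at B3LYP-D3(BJ)/def2-SVP in the gas phase on the sulfur at less substituted carbon path, 10.6 kcal/mol, is higher than that on the sulfur at more substituted carbon path, 7.5 kcal/mol.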